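Let us start with what is drawn. We have `CO[c:5]1[cH:7][cH:2]o[cH:4]1` and `FC(F)(F)[CH:3]=[O:1]`. In the furan, C2 and C4 are the two carbons next to the ring oxygen, and C5 carries the methoxy group, so C4 has that group on its neighbour while C2 has only C7 beside it. In the aldehyde, C3 bears the trifluoromethyl group and is doubly bonded to O1. C4-C3 forms and C2-O1 forms in the same step. The reacting atoms make a ring of six at the exo saddle point, and the product is `COC1=C[C@@H]2O[C@@H](C(F)(F)F)[C@H]1O2`, with the old ring oxygen as a bridge.

From the structures alone, the forecaster reasoned that the methoxy group pushes electron density onto C4. It reasoned that the trifluoromethyl group makes C3 the electrophilic end. The forecaster concluded that this matched pairing should bring the barrier below that of a plain furan with a plain aldehyde. For the reaction energy, the forecaster argued that two new single bonds would be paid for with a strong carbonyl double bond and the special stability of the furan. It thought the trifluoromethyl group would destabilise the aldehyde somewhat, and it expected a downhill step.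

Now we need a convention: barriers are counted from the separated molecules; unless something else is named they are given in electronic energy, in the gas phase, at ωB97M-V/def2-TZVP//B3LYP-D3(BJ)/def2-SVP. For the height of the saddle point we get a barrier in electronic energy above the separated molecules at ωB97M-V/def2-TZVP//B3LYP-D3(BJ)/def2-SVP in the gas phase that comes to 9.7 kcal/mol. The blind forecast of 19.0 kcal/mol for the barrier in electronic energy above the separated molecules at ωB97M-V/def2-TZVP//B3LYP-D3(BJ)/def2-SVP in the gas phase came out 9.3 kcal/mol too high. Across the whole step the calculation finds a -12.2 kcal/mol reaction energy in electronic energy between the separate, relaxed molecules of the two sides at ωB97M-V/def2-TZVP//B3LYP-D3(BJ)/def2-SVP in the gas phase. On that quantity, the blind forecast of -9.0 kcal/mol for the reaction energy in electronic energy between the separate, relaxed molecules of the two sides at ωB97M-V/def2-TZVP//B3LYP-D3(BJ)/def2-SVP in the gas phase came out 3.2 kcal/mol too high.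

We walk through the kinds of energy next. Going from electronic energy to electronic energy with zero-point energy at B3LYP-D3(BJ)/def2-SVP in the gas phase raises the barrier, counted from the separated molecules, by 1.9 kcal/mol. With thermal terms we have a barrier in enthalpy above the separated molecules at ωB97M-V/def2-TZVP//B3LYP-D3(BJ)/def2-SVP in the gas phase that comes to 10.8 kcal/mol. Then comes a barrier in free energy (harmonic, 1 atm) above the separated molecules at ωB97M-V/def2-TZVP//B3LYP-D3(BJ)/def2-SVP in the gas phase that comes to 25.2 kcal/mol. The treatment after Grimme lets each vibration's entropy lie between that of a harmonic oscillator and that of a free rotor, the softer the vibration the closer to the rotor, while zero-point energy and enthalpy stay harmonic. Treated that way, the same saddle point has a barrier in free energy (low modes after Grimme, 1 atm) above the separated molecules at ωB97M-V/def2-TZVP//B3LYP-D3(BJ)/def2-SVP in the gas phase that comes to 25.6 kcal/mol. Changing the standard state leaves us with a barrier in free energy (harmonic, 1 M) above the separated molecules at ωB97M-V/def2-TZVP//B3LYP-D3(BJ)/def2-SVP in the gas phase that comes to 23.3 kcal/mol.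

Finally the level of theory: keeping the structures of the saddle point and of the minima on both sides as B3LYP-D3(BJ)/def2-SVP gave them, the barrier in electronic energy above the separated molecules in the gas phase is 7.8 kcal/mol at B3LYP-D3(BJ)/def2-SVP, 6.5 kcal/mol at B3LYP-D3(BJ)/6-31G(d), 11.3 kcal/mol at B3LYP-D3(BJ)/def2-TZVP, 4.0 kcal/mol at PBE0-D3(BJ)/def2-SVP and 9.7 kcal/mol at ωB97M-V/def2-TZVP.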